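`C[C@@H:9]1C(=O)[NH:7][CH:5]=[CH:3]1`

Look at the ring of atoms in which the bonds change: C9, C3, C5 and N7, all members of the lactam ring of `C[C@@H:9]1C(=O)[NH:7][CH:5]=[CH:3]1`, with the carbonyl carbon closing the drawn ring between N7 and C9. C9 carries a methyl group and the hydrogen H9; N7 carries the hydrogen H7. What has to happen for the product pair `C[C:9]1=[CH:3][CH:5]=[N:7]C1=O` and `[H][H]` to appear? C9-H9 breaks, N7-H7 breaks, and the new bond H9-H7 forms. In the drawn carbon and nitrogen skeleton the double bonds shift as well: C9-C3 rises to a double bond, C3-C5 drops to a single bond, and C5-N7 rises to a double bond. So you have two hydrogens that sit at opposite corners of a diene-like unit, and they have to meet each other.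

Here are the questions you carry to the saddle point. How long are the three bonds to hydrogen there? Has one hydrogen let go more than the other? And how high is the climb?

Bond orders (Wiberg, IAO basis) and IAO charges are ours, at B3LYP-D3(BJ)/def2-SVP on the geometries of the data set of Grambow, Pattanaik and Green, as is any energy named at that level. The saddle point and the energies at ωB97X-D3/def2-TZVP are that set's own: electronic energies with zero-point energy in the gas phase, each side as the set optimised it, the molecules of a side together as one complex. The set checked that the motion of the imaginary mode fits the bonds that change, and it reports no path followed down from the saddle point.

Begin with the geometry. The optimised saddle point shows 0.99 Å for H9-H7 and 1.55 Å for C9-H9 and 1.44 Å for N7-H7 at the transition state. What do you set these against? On the carbon side the calculation has a C9-H9 distance of 1.10 Å in the reactant, and on the nitrogen side an N7-H7 distance of 1.00 Å. For the new bond, the reference is an H9-H7 distance of 0.75 Å in the products' complex.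

Now the two hydrogens, one on carbon and one on nitrogen. Which has given up a greater share of its bond? On that question, C9-H9 and N7-H7 are about equally far along at the transition state. In shares, C9-H9 stands at 59% of its change in bond order at the transition state, and N7-H7 stands at 58% of its change in bond order. And the new bond between the hydrogens? Here H9-H7 stands at 44% of its change in bond order.

What about the skeleton between C9 and N7? The computed picture has a C9-C3 bond order of 1.39, a C3-C5 bond order of 1.43 and a C5-N7 bond order of 1.41.

Does the saddle point look like one side or the other? Overall, the transition state is central.

Only now the energies. How high is the climb? The calculation finds an 83.4 kcal/mol barrier above the reactant. How do the two sides compare? You get a reaction energy that comes to 39.1 kcal/mol. And for the way back, adding the hydrogen molecule to the ring again, there is a reverse barrier of 44.3 kcal/mol above the products' complex.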